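What could the forecaster see? It had the structures, the bonds that change, the level and the medium, and none of the numbers of the calculation. The step as drawn is `CO[C:5]1=[CH:8][C:9](=O)[C@H:3]1C1CC1>>CO/[C:5]([CH:8]=[C:9]=O)=[CH:3]/C1CC1`.

The step drawn here, read from left to right, is an electrocyclic ring opening of a cyclobutenone to a vinylketene.

What does the drawing itself settle? In the reactant a four-membered ring holds C5, C8, C9 and C3. C5 carries the methoxy group and is double-bonded to C8. C9 is the ketone carbon, and C3 carries the cyclopropyl group. In the product the ring is gone: C9-C3 breaks, C9-C8 rises to a double bond, C5-C3 rises to a double bond and C8-C5 drops to a single bond. Three things stand nowhere in that drawing: the height of the barrier, the length of C9-C3 at the transition state, and the place of that state along the path.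

The forecaster reasoned that the methoxy group on C5 would stabilise the developing conjugated system. It expected the cyclopropyl group on C3 to help further. The forecaster concluded that the barrier should lie somewhat below that of an unsubstituted case. It expected C9-C3 to be stretched beyond a normal single bond and to stay short of the separation in the open product. The forecaster reasoned that the opening of the small ring and a C9 ready for its ketene role would push the transition state toward neither extreme. The forecaster judged that the transition state would stand centrally along the path.

What can the calculation say to each of these? A length needs a saddle point to be measured at. The calculation locates one with a single imaginary frequency of 459i cm-1. How far has the breaking bond stretched there? The path opens with a C9-C3 distance of 1.58 Å at the reactant end of the path and arrives at a C9-C3 distance of 2.16 Å at the transition state. The forecast of 2.10 Å for C9-C3 is 0.06 Å shorter than the calculated value and counts as a hit.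

A distance leaves open how far the bonds have come, and that question needs a scale. By bond order is meant the Wiberg bond order in the IAO basis, by charge the IAO charge, at B3LYP-D3(BJ)/def2-SVP. The saddle point has C9-C8 with a bond order of 1.38 at the transition state, C5-C3 with a bond order of 1.28 and C8-C5 with a bond order of 1.27. The bond that breaks shows C9-C3 with a bond order of 0.38. C9-C3 stands at 60% of its change in bond order. The blind forecast that the transition state would be central does not hold: the transition state is late. Along the path the bonds change in one stage.

What remains is the cost in energy. What follows is electronic energy at ωB97M-V/def2-TZVP on geometries from B3LYP-D3(BJ)/def2-SVP in the gas phase wherever nothing else is named, with each barrier counted from the minimum at the reactant end of the path. For the step as a whole the calculation gives a reaction energy in electronic energy between the minima at the two ends of the path at ωB97M-V/def2-TZVP//B3LYP-D3(BJ)/def2-SVP in the gas phase that comes to 9.0 kcal/mol. How high is the pass itself? The climb to the saddle point comes out as a 30.2 kcal/mol barrier in electronic energy above the minimum at the reactant end of the path at ωB97M-V/def2-TZVP//B3LYP-D3(BJ)/def2-SVP in the gas phase. The blind forecast of 27.0 kcal/mol for the barrier in electronic energy above the minimum at the reactant end of the path at ωB97M-V/def2-TZVP//B3LYP-D3(BJ)/def2-SVP in the gas phase lies 3.2 kcal/mol under the calculated value.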